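`O=c1o[cH:5][c:8](Cl)[cH:7][cH:9]1.[CH:2]#[CH:4]>>O=C1O[C@H:5]2[C:8](Cl)=[CH:7][C@@H:9]1[CH:2]=[CH:4]2`

`O=c1o[cH:5][c:8](C(F)(F)F)[cH:7][cH:9]1.[CH:2]#[CH:4]>>O=C1O[C@@H:5]2[C:8](C(F)(F)F)=[CH:7][C@H:9]1[CH:2]=[CH:4]2`

The two reactions shown share their class: either one, taken from left to right as drawn, is a Diels-Alder reaction of a 2-pyrone with an alkyne.

The chloro member has a chlorine atom on C8 where the trifluoromethyl member has a trifluoromethyl group, and that is the single change between the two structures. On the left-hand side of each reaction stand two separate molecules: a six-membered ring made of the carbonyl carbon, the ring oxygen, C5, C8, C7 and C9, and acetylene, whose two carbons are C2 and C4. On the right-hand side stands one molecule, a bridged bicycle with C5 and C9 as its bridgeheads. Two bonds form, C9-C2 and C5-C4, and no bond breaks outright. C7-C8 rises to a double bond. C9-C7 and C8-C5 each drop to a single bond. C2-C4, a triple bond on the left-hand side, is a double bond on the right-hand side. The changed group is attached to C8 on each side. C8 is itself an atom whose ring bonds change, and it is bonded directly to C5, where a new bond forms. C9, the other atom with a new bond, lies beyond C7, two bonds from C8.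

One definition serves both members: right-hand side less left-hand side, taken between the separate, relaxed molecules of the two sides; reaction energies are ranked with their signs, the more negative being the lower, and not ranked at 1.0 kcal/mol or less apart; only the level changes; the reaction energies stay electronic and in the gas phase; structures are not part of the comparison: reactants and products are those optimised at B3LYP-D3(BJ)/def2-SVP for both levels.

At B3LYP-D3(BJ)/def2-SVP the reaction energy of the chloro member is -40.8 kcal/mol and that of the trifluoromethyl member -39.7 kcal/mol; the two differ by 1.1 kcal/mol, with the chloro member the lower.

The chloro member has a reaction energy of -42.4 kcal/mol at ωB97M-V/def2-TZVP, the trifluoromethyl member one of -41.0 kcal/mol, so that the chloro member lies 1.4 kcal/mol lower.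

The difference, the trifluoromethyl member's reaction energy less the chloro member's, is what a formal exchange would cost or give: the trifluoromethyl member's reaction forwards together with the chloro member's backwards.

The chloro member's reaction energy shifts by -1.6 kcal/mol between B3LYP-D3(BJ)/def2-SVP and ωB97M-V/def2-TZVP; the trifluoromethyl member's shifts by -1.3 kcal/mol; the difference was +1.1 kcal/mol and becomes +1.4 kcal/mol: a change of 0.3 kcal/mol.

In this class, where 533 pairs of 315 reactions are counted, a pair's difference changes by a median of 0.4 kcal/mol, against 1.9 kcal/mol for a reaction energy alone, both as sizes; in eight pairs out of ten the change is 0.9 kcal/mol or less; ranking is possible at B3LYP-D3(BJ)/def2-SVP for 414 pairs: at ωB97M-V/def2-TZVP the ranking comes out the same in 391, opposite in none, too close to call in 23; this pair is part of that count.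

If the pair is a new one of this class, take the difference as it stands at B3LYP-D3(BJ)/def2-SVP and use that value at ωB97M-V/def2-TZVP: eight pairs out of ten stay within 0.9 kcal/mol; of the 414 ranked pairs the ranking survives in 391; for a single reaction energy the median shift is 1.9 kcal/mol, two times the difference's 0.4 kcal/mol or more; the counts compare one setting with the other and give no verdict on either level.

In this pair the difference changes by 0.3 kcal/mol, within the rule's 0.9 kcal/mol; the chloro member stays the lower member, at B3LYP-D3(BJ)/def2-SVP and at ωB97M-V/def2-TZVP.

How often such an estimate holds was counted on some computed cases of the class; for further cases it may hold less often.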